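Notes to self on the hydrogen shift in `[H]/[N:4]=[C:6](\C#N)[NH:3][CH2:8]C`. The ring to keep in mind at the saddle point has five atoms: C8, N3, C6, N4 and the travelling hydrogen H8. Labelled reaction, to keep the atoms straight: `[H]/[N:4]=[C:6](\C#N)[NH:3][CH2:8]C>>C[CH-:8][NH+:3]=[C:6](C#N)[NH2:4]`.

Reading the reactant as drawn: C6 sits in the middle, carrying the cyano group, a double bond to N4 (which has one hydrogen of its own) and a single bond to N3. N3 has one hydrogen and the ethyl group, whose methylene carbon is C8. H8 is one of the hydrogens on C8. In the step, C8-H8 breaks and N4-H8 forms, so H8 crosses from one end of the C8, N3, C6, N4 chain to the other. In the drawn product `C[CH-:8][NH+:3]=[C:6]([NH2:4])C#N`, N4 has become an amino nitrogen, C8 bears a formal negative charge and N3 a formal positive one. C6-N4 drops to a single bond, and the double bond at C6 is now drawn toward N3. The product is neutral overall but written with separated charges, while the reactant is written with none.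

The geometries of the saddle point and of the minima on both sides were optimised at B3LYP-D3(BJ)/def2-SVP; the other levels are single points on those geometries.

Questions for these notes. How high is the climb to the saddle point at the level of the geometries? What does the dispersion term do to it? What does the other level give for the same step?

Convention for the energies: what follows is electronic energy at B3LYP-D3(BJ)/def2-SVP in the gas phase wherever nothing else is named, with each barrier counted from the minimum at the reactant end of the path. For the climb, the calculation gives a barrier of 44.1 kcal/mol in electronic energy above the minimum at the reactant end of the path at B3LYP-D3(BJ)/def2-SVP in the gas phase. Across the step the calculation gives a reaction energy in electronic energy between the minima at the two ends of the path at B3LYP-D3(BJ)/def2-SVP in the gas phase that comes to 26.4 kcal/mol.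

Next the same method with the dispersion term taken off, where the calculation gives a barrier of 44.5 kcal/mol in electronic energy above the minimum at the reactant end of the path at B3LYP/def2-SVP//B3LYP-D3(BJ)/def2-SVP in the gas phase. As for the correction itself, at B3LYP-D3(BJ)/def2-SVP, in electronic energy, the D3(BJ) dispersion term moves the barrier, counted from the minimum at the reactant end of the path, by 0.3 kcal/mol, which counts as about the same. The energy across the step is there too: the calculation gives a reaction energy in electronic energy between the minima at the two ends of the path at B3LYP/def2-SVP//B3LYP-D3(BJ)/def2-SVP in the gas phase that comes to 26.2 kcal/mol.

Then the remaining level, for which the calculation gives a barrier of 49.6 kcal/mol in electronic energy above the minimum at the reactant end of the path at M06-2X/def2-TZVP//B3LYP-D3(BJ)/def2-SVP in the gas phase. Across the step the calculation gives a reaction energy in electronic energy between the minima at the two ends of the path at M06-2X/def2-TZVP//B3LYP-D3(BJ)/def2-SVP in the gas phase that comes to 30.7 kcal/mol. For the shift in the barrier, set against B3LYP-D3(BJ)/def2-SVP, M06-2X/def2-TZVP//B3LYP-D3(BJ)/def2-SVP raises the barrier, counted from the minimum at the reactant end of the path, by 5.5 kcal/mol, both in electronic energy in the gas phase.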